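`COC(=O)[CH:1]=[N+:8]=[N-:6].CC[C:5](C)=[CH2:4]`

The ring in which the bonds change at the saddle point has five atoms, C1, N8, N6, C5 and C4, and these are the reacting atoms of `COC(=O)[CH:1]=[N+:8]=[N-:6].CC[C:5](C)=[CH2:4]>>CC[C@:5]1(C)[N:6]=[N:8][C@@H:1](C(=O)OC)[CH2:4]1`. Three of them come from the diazo ester `COC(=O)[CH:1]=[N+:8]=[N-:6]`. C1 carries one hydrogen and the ester group and is doubly bonded to N8; N8 bears the formal positive charge, and N6, at the end of the chain, bears the formal negative one. The other two come from the alkene `CC[C:5](C)=[CH2:4]`. C4 is its methylene end, with two hydrogens, and C5 is the alkene carbon that carries a methyl and an ethyl group. At the saddle point, the ester carbonyl group is s-trans to the reacting C1-N8 double bond. The step joins the two ends of the nitrogen-bearing chain to the two alkene carbons: C1-C4 forms and N6-C5 forms in the same step, giving `CC[C@:5]1(C)[N:6]=[N:8][C@@H:1](C(=O)OC)[CH2:4]1`. As drawn, the product holds a ring of five atoms, running from C5 to N6, N8, C1 and C4 and back to C5. N6 and N8 are doubly bonded to each other in this ring, both formal charges are gone, and no hydrogen has moved. C5 now has four neighbours: the methyl group, the ethyl group, N6 and C4. C1 also has four: its hydrogen, the ester group, N8 and C4. C4 is the ring methylene between them, so the ester group and the two alkyl groups stand on the ring carbons at either side of it. How high is the saddle point that carries these changes?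

Each number in a solvent rests on single points at the gas-phase geometries, in electronic energy at B3LYP-D3(BJ)/def2-SVP, and is set against the gas phase; the barrier is counted from the complex of the two partners; up to 0.5 kcal/mol counts as about the same. For this ring closure the calculation finds a barrier of 21.1 kcal/mol in the gas phase. With the conductor-like model, acetonitrile raises the barrier by 0.6 kcal/mol; toluene raises it by 0.3 kcal/mol: the second counts as about the same as in the gas phase. With SMD, acetonitrile raises the barrier by 0.3 kcal/mol; toluene raises it by 0.1 kcal/mol: both count as about the same as in the gas phase. Which of the two continuum models is used, the conductor-like one or SMD, moves the barrier by no more than 0.5 kcal/mol for either solvent. The charges are IAO charges. The labelled atoms are the diazo carbon C1, the central nitrogen N8, the terminal nitrogen N6, the methylene carbon C4 and the substituted alkene carbon C5: at them C1-C4 and N6-C5 form, C1-N8 and C4-C5 drop to single bonds, and N8-N6 is drawn double on both sides. Signs aside, the labelled atoms bear 0.29 e less charge at the transition state than at the reactant end of the path. In every 100 steps computed alike whose labelled atoms bear over 0.10 e less charge, signs aside, at the transition state, acetonitrile in the conductor-like model lowers the barrier in 31, raises it in 31 and leaves it about the same in 38: this step belongs to the 31 with the higher barrier; in SMD acetonitrile leaves this step's barrier about the same.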